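How high is the barrier for `COC(=O)[C:4]1=[C:3](C(=O)OC)[CH2:5][S:1](=O)(=O)[CH2:9]1>>COC(=O)[C:4]([C:3](C(=O)OC)=[CH2:5])=[CH2:9].O=[S:1]=O`, and what does its transition state look like?

On seeing these structures the forecaster thought that the ring would shed its sulfur dioxide in one motion, with C5-S1 and C9-S1 breaking together. As drawn, from left to right, this step is a cheletropic loss of sulfur dioxide from a 3-sulfolene to a diene.

Let us take the left side atom by atom. The ring has five atoms: S1, C5, C3, C4 and C9. S1 carries two oxygens and is bonded to the methylene carbons C5 and C9. C3 and C4 are joined by the ring double bond, and each of them bears an ester group. On the right stand `[CH2:5]=[C:3]([C:4](=[CH2:9])C(=O)OC)C(=O)OC` and `O=[S:1]=O`. C5-S1 and C9-S1 are the bonds that break, so S1 leaves with its two oxygens. C5 and C9 become the methylene ends of the diene. C5-C3 and C4-C9 rise to double bonds, and C3-C4 drops to a single bond.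

Now back to the forecaster's reasoning. The forecaster reasoned that ester groups on C3 and C4 should influence the breaking bonds only modestly. The forecaster expected them to lower the barrier a little by extending the conjugation of the growing diene. The forecaster inferred its figure for the barrier from the heating that it thought such losses would need. The forecaster judged the molecule symmetric with respect to the two breaking bonds, so it expected C5-S1 and C9-S1 to stretch to one shared length. It reasoned that this stretching and new double bonds only partly formed would put the transition state near the middle of the path.

Now the computed geometry. C5-S1 opens with a C5-S1 distance of 1.84 Å at the reactant end of the path and reaches a C5-S1 distance of 2.41 Å at the transition state. The forecast of 2.35 Å for C5-S1 came out 0.06 Å too short, which counts as a hit. The partner bond goes from a C9-S1 distance of 1.84 Å at the reactant end of the path to a C9-S1 distance of 2.26 Å at the transition state. The forecast of 2.35 Å for C9-S1 came out 0.09 Å too long, which counts as a hit. Side by side, C9-S1 at the transition state, 2.26 Å, is shorter than C5-S1, 2.41 Å.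

Then come the electrons. By bond order is meant the Wiberg bond order in the IAO basis, by charge the IAO charge, at B3LYP-D3(BJ)/def2-SVP. The breaking bonds show a bond order of 0.29 for C5-S1 at the transition state and a bond order of 0.37 for C9-S1. The three carbon-carbon bonds of the coming diene stand at a bond order of 1.42 for C5-C3, a bond order of 1.35 for C4-C9 and a bond order of 1.38 for C3-C4. Sulfur goes from a charge of 1.92 e on S1 at the reactant end of the path to a charge of 1.53 e on S1 at the transition state. The methylene carbon C5 goes from a charge of -0.44 e on C5 at the reactant end of the path to a charge of -0.31 e on C5 at the transition state, and its counterpart goes from a charge of -0.44 e on C9 at the reactant end of the path to a charge of -0.32 e on C9 at the transition state.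

How far have the two breaking bonds come? C5-S1 has covered 60% of the way to its product bond order, and C9-S1 has covered 51% of the way to its product bond order. The two breaking bonds have made 56% of their change in bond order on average, with a synchronicity of 0.91 at the transition state. The blind forecast that the transition state would be central holds: the saddle point is central.

That leaves your question about the height. The level is ωB97M-V/def2-TZVP//B3LYP-D3(BJ)/def2-SVP in the gas phase and the energies are given in free energy (low modes after Grimme, 1 atm), unless something else is named; a barrier is counted from the minimum at the reactant end of the path. For the step as a whole the calculation has a reaction energy in free energy (low modes after Grimme, 1 atm) between the minima at the two ends of the path at ωB97M-V/def2-TZVP//B3LYP-D3(BJ)/def2-SVP in the gas phase that comes to 5.8 kcal/mol. To get across, the molecule has to pass a barrier in free energy (low modes after Grimme, 1 atm) above the minimum at the reactant end of the path at ωB97M-V/def2-TZVP//B3LYP-D3(BJ)/def2-SVP in the gas phase that comes to 32.5 kcal/mol. The blind forecast of 33.0 kcal/mol for the barrier in free energy (low modes after Grimme, 1 atm) above the minimum at the reactant end of the path at ωB97M-V/def2-TZVP//B3LYP-D3(BJ)/def2-SVP in the gas phase came out 0.5 kcal/mol too high, which counts as a hit.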